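`CC(=O)C[CH2:8][c:7]1[n:5][o:2][c:6](=O)[o:1]1>>CC(=O)C[CH2:8][N:5]=[C:7]=[O:1].O=[C:6]=[O:2]`

`N#CCC[CH2:8][c:7]1[n:5][o:2][c:6](=O)[o:1]1>>N#CCC[CH2:8][N:5]=[C:7]=[O:1].O=[C:6]=[O:2]`

The two reactions shown share their class: either one, taken from left to right as drawn, is a loss of carbon dioxide from a dioxazolone to an isocyanate (the Lossen type).

The single change between the two structures is one group: the acetyl member carries an acetyl group where the cyanomethyl member carries a cyanomethyl group. On the left-hand side of each reaction stands one molecule, a five-membered dioxazolone ring with a side chain on one ring carbon. The ring runs C7, N5, O2, C6, O1 and back to C7; C6 bears a carbonyl oxygen outside the ring, and C7 bears the chain through its methylene carbon C8. On the right-hand side stand two molecules: the chain, now ending in an isocyanate group built from N5, C7 and O1, and carbon dioxide, built from C6, O2 and the carbonyl oxygen of the ring. In both reactions C8-N5 is a new bond, and C8-C7, N5-O2 and C6-O1 break. C7-O1 rises to a double bond, and O2-C6 rises to a double bond. On both sides of both reactions the changed group is bonded to the unlabelled methylene carbon next to C8, and this carbon separates the group from C8, one atom further off than a neighbour of the changing bonds.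

Which member has the lower, that is the more negative, reaction energy is said only for differences above 1.0 kcal/mol; one definition serves both members: right-hand side less left-hand side, taken between the separate, relaxed molecules of the two sides; what is compared throughout is the reaction energy at B3LYP-D3(BJ)/def2-SVP in the gas phase; the structures of reactants and products were optimised once, at B3LYP-D3(BJ)/def2-SVP, and their harmonic frequencies come from that level too; the conditions behind a free energy are an ideal gas at 1 atm for each molecule, and 298.15 K; one molecule ends as two in both reactions: translation and rotation are gained at the cost of vibration, a gain of entropy that the free energy counts and the electronic energy does not. In electronic energy, -38.7 kcal/mol is computed as the reaction energy of the acetyl member, -39.5 kcal/mol as that of the cyanomethyl member: a difference of 0.8 kcal/mol, too close to call. Taken in free energy, the reaction energy is -52.6 kcal/mol in the acetyl member's case and -53.9 kcal/mol in the cyanomethyl member's; the cyanomethyl member's reaction energy is the lower of the two, by 1.3 kcal/mol. The difference, the cyanomethyl member's reaction energy less the acetyl member's, is itself a reaction energy: that of a formal exchange, the cyanomethyl member's reaction run forwards and the acetyl member's run backwards. The step from electronic energy to free energy changes the reaction energy of the acetyl member by -13.9 kcal/mol and that of the cyanomethyl member by -14.4 kcal/mol: the difference goes from -0.8 kcal/mol to -1.3 kcal/mol, a change of 0.5 kcal/mol. The count for this class covers 269 pairs built from 190 reactions: this change of the kind of energy shifts a reaction energy by 14.1 kcal/mol and the difference within a pair by 0.3 kcal/mol, median sizes; in eight pairs out of ten the difference changes by at most 0.6 kcal/mol; ranking is possible in electronic energy for 104 pairs: in free energy the ranking comes out the same in 93, opposite in none, too close to call in 11; the pairs counted for the class include this pair. Given a further pair from this class, the difference in electronic energy serves as the estimate in free energy, to within 0.6 kcal/mol eight times out of ten; the lower member stays the lower in 93 of 104 pairs that can be ranked; a difference changes by 0.3 kcal/mol in the median, a reaction energy on its own shifts by 14.1 kcal/mol: at least twice as much; the accuracy of the harmonic treatment is not what these counts test. In this pair the difference changes by 0.5 kcal/mol, within the rule's 0.6 kcal/mol; the call is too close in electronic energy; in free energy the lower reaction energy belongs to the cyanomethyl member.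

How often such an estimate holds was counted on some computed cases of the class; for further cases it may hold less often.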